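What could the forecaster see, and what could it not? It had the structures and the list of changing bonds, and it had no number of the calculation. The drawing gives neither a length nor an energy.

The reaction as drawn runs `CC(C)(Cl)[C:8]#[CH:1].C[BH:7]C>>CC(C)(Cl)/[CH:8]=[CH:1]/[B:7](C)C`.

As drawn, from left to right, this step is a hydroboration of an alkyne by a free monomeric borane, boron and hydrogen adding to one side over four centres.

Partner A is `[CH:1]#[C:8]C(C)(C)Cl`, which bears C1 and C8, and partner B is `C[BH:7]C`, which bears H7 and B7.

Which atoms take part? C1 is the terminal carbon of the triple bond, and C8 is its inner carbon, joined to a tertiary carbon that bears chlorine and two methyl groups. B7 bears two methyl groups and H7. As drawn, C1-B7 and C8-H7 form, and B7-H7 breaks.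

What shape would the transition state have? The forecaster pictured the empty orbital on boron engaging the triple bond strongly. It concluded that little reorganisation should be needed, and that the structure should stand early on the path. The forecaster expected B7-H7 to be stretched only modestly and C1-B7 to be still long.

How high would the barrier be? The forecaster expected the two methyl groups on boron and the tertiary group on C8 to add somewhat to it, and it judged that the pull of the chlorine should slow the step slightly.

Is there a single saddle point between the two sides? The calculation locates one with a single imaginary frequency of 241i cm-1, and the path runs in one stage.

How long is the new bond to boron at that point? The optimised structure has C1-B7 measuring 1.79 Å at the transition state, and the forecast of 1.80 Å for C1-B7 is 0.01 Å longer than the calculated value and counts as a hit.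

What of the bond that breaks? The path opens with B7-H7 measuring 1.22 Å at the reactant end of the path. Next comes B7-H7 measuring 1.24 Å at the transition state. The forecast of 1.32 Å for B7-H7 is 0.08 Å longer than the calculated value and counts as a hit.

And the hydrogen on its way to carbon? The other forming bond runs from C8-H7 measuring 1.92 Å to C8-H7 measuring 1.10 Å at the product end of the path.

How far has each bond come in electronic terms? Here charges are IAO charges and bond orders are Wiberg bond orders in the IAO basis, at B3LYP-D3(BJ)/def2-SVP. The computed structure has a bond order of 0.53 for C1-B7 at the transition state, a bond order of 0.09 for C8-H7 and a bond order of 0.79 for B7-H7. C1-B7 has made 48% of its change in bond order, C8-H7 has made 10% of its change in bond order, and B7-H7 has made 18% of its change in bond order. On average the three forming and breaking bonds stand at 25% of their change in bond order. The blind forecast that the transition state would be early holds: the transition state is early.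

Which atoms carry the motion across the saddle? C8-H7 makes up 83% of the stretching of the three forming and breaking bonds in the imaginary mode, while C1-B7 makes up 16% of the stretching of the three forming and breaking bonds in the imaginary mode. B7-H7 makes up 1% of the stretching of the three forming and breaking bonds in the imaginary mode.

What happens to the charge on boron? B7 opens with a charge of 0.21 e on B7 at the reactant end of the path, and the saddle point structure then carries a charge of 0.03 e on B7 at the transition state.

Which pair of orbitals stands closer? The gap from the HOMO of partner A to the LUMO of partner B at B3LYP-D3(BJ)/def2-SVP, 6.8 eV, is smaller than the gap from the HOMO of partner B to the LUMO of partner A at B3LYP-D3(BJ)/def2-SVP, 8.1 eV.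

What does the encounter cost, and what does it return? From here on, what follows is electronic energy at ωB97M-V/def2-TZVP on geometries from B3LYP-D3(BJ)/def2-SVP in the gas phase wherever nothing else is named, with each barrier counted from the separated molecules. The electronic distortion energy of partner B at B3LYP-D3(BJ)/def2-SVP in the gas phase, 19.0 kcal/mol, is larger than that of partner A, 6.4 kcal/mol. Against that distortion stands an electronic interaction energy of -25.6 kcal/mol between the two distorted partners at the transition state at B3LYP-D3(BJ)/def2-SVP in the gas phase.

What does the whole step deliver? The two ends of the reaction differ by a reaction energy in electronic energy between the separate, relaxed molecules of the two sides at ωB97M-V/def2-TZVP//B3LYP-D3(BJ)/def2-SVP in the gas phase that comes to -53.2 kcal/mol.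

How high is the pass itself? The calculation first offers a barrier of 5.1 kcal/mol in electronic energy above the complex of the two partners at ωB97M-V/def2-TZVP//B3LYP-D3(BJ)/def2-SVP in the gas phase. Then comes a barrier of 0.8 kcal/mol in electronic energy above the separated molecules at ωB97M-V/def2-TZVP//B3LYP-D3(BJ)/def2-SVP in the gas phase. The blind forecast of 9.0 kcal/mol for the barrier in electronic energy above the separated molecules at ωB97M-V/def2-TZVP//B3LYP-D3(BJ)/def2-SVP in the gas phase lies 8.2 kcal/mol over the calculated value.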